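Which bonds are broken and made in `C[c:6]1[n:9][n:7][n:3](-c2ccccc2Cl)[n:4]1>>C[C:6]#[N+:4][N-:3]c1ccccc1Cl.[N:9]#[N:7]`, and what stands on each side? The step drawn here, read from left to right, is a loss of dinitrogen from a 2-substituted tetrazole to a nitrile imine. Two bonds break: C6-N9 and N3-N7. No new bond joins two atoms that were apart on the left side. What is new on the product side is the drawing of two links of the ring: C6-N4 is drawn as a triple bond in the product, and N7-N9 is drawn as a triple bond in dinitrogen. The left side is one molecule, a tetrazole, with a five-membered ring of one carbon and four nitrogen atoms. Its carbon, C6, carries a methyl group. N3 carries a chlorophenyl group, with the chlorine on the phenyl carbon next to the one bonded to N3. In the ring, C6 is bonded to N9 and N4, and N3 is bonded to N7 and N4, so N9 and N7 are the neighbouring pair that leaves. The right side holds two molecules. One is dinitrogen, made of N7 and N9. The other is the nitrile imine, an open chain with C6, N4 and N3 in a row, N4 with a formal positive charge and N3 with a formal negative charge. Each reaction energy is taken between the separate, relaxed molecules of the two sides; both levels are run on one set of geometries, from B3LYP-D3(BJ)/def2-SVP; the energies are electronic, in the gas phase. This step's reaction energy reads 13.1 kcal/mol at B3LYP/def2-SVP and 17.4 kcal/mol at B3LYP-D3(BJ)/def2-SVP; the shift is +4.3 kcal/mol. Among the 274 steps counted for this class, the shift has a median of +3.6 kcal/mol, eight of ten from +2.9 kcal/mol to +4.3 kcal/mol; among those counted, this step lies at the upper end of that span. With a further step of this class in hand, the reaction energy at B3LYP-D3(BJ)/def2-SVP is estimated as the one at B3LYP/def2-SVP plus 3.6 kcal/mol, allowing 0.7 kcal/mol, that span's farthest reach from its median; what the margin covers is the shift's spread among the counted steps, not the error of either level. Applied to this step, the rule turns 13.1 kcal/mol into 16.7 kcal/mol (plus 3.6 kcal/mol); the calculation at B3LYP-D3(BJ)/def2-SVP has 17.4 kcal/mol; 0.7 kcal/mol apart, inside the margin.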